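As drawn, the reactant `[H]/[O+:3]=[C-:1]\[CH:5](C(=O)O)[CH2:7]O` has a two-coordinate carbon, C1, with a formal negative charge, doubly bonded to the positively charged, protonated O3. C1 is attached to C5, and C5 carries three further things: a hydrogen, a carboxylic acid group and the hydroxymethyl carbon C7. The product `O=C(O)/[CH:5]=[C:1](\[OH:3])[CH2:7]O` is an enol whose double bond lies next to the acid group.

Which bonds have to change? The hydroxymethyl group moves from one carbon to its neighbour: C7-C1 forms and C7-C5 breaks. In the drawings C1-O3 drops to a single bond and C1-C5 rises to a double bond. The reacting atoms C1, C5 and C7 make up a ring of three atoms at the transition state.

What would one expect from the structures alone? The forecaster pictured the hydroxymethyl carbon bridging its two neighbours in a single shift. It reasoned that the oxygen on the receiving carbon already supports that carbon, so the carbon should accept a migrating group less readily. It thought that a carbon should migrate less easily than a hydrogen, while the acid group was thought to help as the old bond loosens. The forecaster expected the old bond to be only moderately stretched at the top, and it expected the new contact to be still long. Counted in bond order, the old bond's loss should then outweigh the new bond's gain.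

Where do the two distances stand at the saddle point? In the optimised structure, C7-C1 at the transition state, 2.11 Å, is shorter than C7-C5, 2.16 Å. For the forming bond, the blind forecast of 2.05 Å for C7-C1 at the transition state was 0.06 Å too short, which counts as a hit. The forecast of 1.85 Å for C7-C5 was 0.31 Å too short.

How far has each bond come? For this question, bond orders are Wiberg bond orders in the IAO basis and charges are IAO charges, at B3LYP-D3(BJ)/def2-SVP. By that count C7-C1 has made 34% of its change in bond order at the transition state, and C7-C5 has made 59% of its change in bond order. On which of the two has gone further: the blind forecast that C7-C5 would be further along than C7-C1 at the transition state holds: at the transition state, C7-C1 is less advanced than C7-C5. As for the place between the two ends, the saddle point is central.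

How high is the climb, and where does the step end? A word on convention: what follows is electronic energy at M06-2X/def2-TZVP on geometries from B3LYP-D3(BJ)/def2-SVP in the gas phase wherever nothing else is named, with each barrier counted from the minimum at the reactant end of the path. The calculation gives a barrier of 32.6 kcal/mol in electronic energy above the minimum at the reactant end of the path at M06-2X/def2-TZVP//B3LYP-D3(BJ)/def2-SVP in the gas phase. The step ends with a reaction energy of -58.5 kcal/mol in electronic energy between the minima at the two ends of the path at M06-2X/def2-TZVP//B3LYP-D3(BJ)/def2-SVP in the gas phase. Regarding the height, the blind forecast of 22.0 kcal/mol for the barrier in electronic energy above the minimum at the reactant end of the path at M06-2X/def2-TZVP//B3LYP-D3(BJ)/def2-SVP in the gas phase was 10.6 kcal/mol too low.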